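`C1CC1[C@@H:3]([O:9][CH:1]=[CH2:5])[CH:2]=[CH2:6]>>C1CC1/[CH:3]=[CH:2]\[CH2:6][CH2:5][CH:1]=[O:9]`

`C[Si](C)(C)O[C@@H:3]([O:9][CH:1]=[CH2:5])[CH:2]=[CH2:6]>>C[Si](C)(C)O/[CH:3]=[CH:2]\[CH2:6][CH2:5][CH:1]=[O:9]`

One class holds both reactions shown: taken from left to right as drawn, either one is a Claisen-type [3,3]-sigmatropic rearrangement of an allyl vinyl or allyl aryl ether, sulfide or amine.

The two reactions differ in one group on C3: the cyclopropyl member carries a cyclopropyl group there, a ring of three carbons bound through one ring carbon, and the trimethylsiloxy member carries a trimethylsiloxy group, bound through its oxygen, which bears the silicon with three methyl groups. On the left-hand side of each reaction stands an ether: O9 joins a vinyl unit, C1 and C5, to C3, and C3 also bears a second vinyl unit, C2 and C6, and one hydrogen. On the right-hand side stands an open chain that ends in an aldehyde: C1 is the carbonyl carbon, O9 its oxygen, and the chain runs on through C5, C6 and C2 to C3. The right-hand side has a new bond, C5-C6, and O9-C3 is lost. C1-O9 rises to a double bond and C3-C2 rises to a double bond; C5-C1 drops to a single bond and C2-C6 drops to a single bond. The changed group sits directly on C3 on both sides, an atom whose bonds change: on the left-hand side C3 is bonded to O9, on the right-hand side it is doubly bonded to C2.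

For both members the reaction energy is taken between the reactant and the product, each at its lowest located minimum, right-hand side less left-hand side; only the level changes; the reaction energies stay electronic and in the gas phase; lower means further towards the negative; at 1.0 kcal/mol or less apart, two reaction energies are too close to call; structures are not part of the comparison: reactants and products are those optimised at B3LYP-D3(BJ)/def2-SVP for both levels. The reaction energies at B3LYP-D3(BJ)/def2-SVP are -16.7 kcal/mol (the cyclopropyl member) and -17.6 kcal/mol (the trimethylsiloxy member), 0.9 kcal/mol from each other: no lower member is named. At ωB97M-V/def2-TZVP the cyclopropyl member shows a reaction energy of -16.8 kcal/mol, the trimethylsiloxy member one of -15.4 kcal/mol, so that the cyclopropyl member lies 1.4 kcal/mol lower. The difference, the trimethylsiloxy member's reaction energy less the cyclopropyl member's, is itself a reaction energy: that of a formal exchange, the trimethylsiloxy member's reaction run forwards and the cyclopropyl member's run backwards. On going from B3LYP-D3(BJ)/def2-SVP to ωB97M-V/def2-TZVP the reaction energy of the cyclopropyl member shifts by -0.1 kcal/mol, the one of the trimethylsiloxy member by +2.2 kcal/mol; the difference was -0.9 kcal/mol and becomes +1.4 kcal/mol: a change of 2.3 kcal/mol. From 1,490 reactions of this class 1,459 pairs were formed and counted: one reaction energy shifts by 1.1 kcal/mol and a pair's difference by 0.7 kcal/mol (median sizes); in eight pairs out of ten the difference changes by 1.5 kcal/mol at most; ranking is possible at B3LYP-D3(BJ)/def2-SVP for 1,071 pairs: at ωB97M-V/def2-TZVP the ranking comes out the same in 929, opposite in 1, too close to call in 141; this pair was itself counted. If the pair is a new one of this class, the difference at B3LYP-D3(BJ)/def2-SVP serves as the estimate at ωB97M-V/def2-TZVP, to within 1.5 kcal/mol eight times out of ten; the ranking is kept in 929 of 1,071 ranked pairs; single reaction energies are shifted more, but less than twice as much: 1.1 kcal/mol against 0.7 kcal/mol in the median; the accuracy of either level is not what these counts test. The rule, applied to this pair, misses by 2.3 kcal/mol, outside the 1.5 kcal/mol allowed; the call is too close at B3LYP-D3(BJ)/def2-SVP; at ωB97M-V/def2-TZVP the lower reaction energy belongs to the cyclopropyl member.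

How often such an estimate holds was counted on some computed cases of the class; for further cases it may hold less often.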